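`C[c:4]1[n:5][n:3][cH:6][n:1][n:8]1.OC[C:11]#[CH:7]`

C4-C11 and C6-C7 are the two bonds that have to be made in `C[c:4]1[n:5][n:3][cH:6][n:1][n:8]1.OC[C:11]#[CH:7]>>C[C@@:4]12[N:5]=[N:3][C@@H:6]([N:1]=[N:8]1)[CH:7]=[C:11]2CO`.

The step drawn here, read from left to right, is a Diels-Alder reaction of an azine with an alkyne.

The azine on the left is a tetrazine, a six-membered ring of four nitrogen atoms and two carbon atoms. The other reactant is propargyl alcohol, a terminal alkyne with a hydroxymethyl group on its inner carbon. In the tetrazine, C4 carries a methyl group and C6 a hydrogen; these two carbons stand opposite each other, with N5 and N3 on one side of the ring and N8 and N1 on the other. In the alkyne, C7 is the terminal carbon with its hydrogen, and C11 carries the hydroxymethyl group. The drawing joins the methyl-bearing C4 to C11 and the hydrogen-bearing C6 to C7. The product is a single bicyclic molecule with C4 and C6 as its bridgeheads, linked by three bridges of two atoms each: N5 and N3, N8 and N1, C11 and C7. No bond of the drawing breaks outright. N5-N3 and N8-N1 rise to double bonds, C4-N5, C4-N8, N3-C6 and N1-C6 drop to single bonds, and C11-C7 drops from a triple to a double bond.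

Each reaction energy is taken between the separate, relaxed molecules of the two sides; both levels are run on one set of geometries, from B3LYP-D3(BJ)/def2-SVP; electronic energies in the gas phase are used throughout. This step's reaction energy reads -42.9 kcal/mol at B3LYP-D3(BJ)/def2-SVP and -36.7 kcal/mol at B3LYP-D3(BJ)/def2-TZVP, a shift of +6.2 kcal/mol. For this class (182 counted steps), the same change of level shifts the reaction energy by +5.2 kcal/mol in the median, by +4.1 kcal/mol to +6.1 kcal/mol in eight of ten; among those counted, this step lies over that span. Given a further step of the class, its reaction energy at B3LYP-D3(BJ)/def2-SVP plus 5.2 kcal/mol stands for the one at B3LYP-D3(BJ)/def2-TZVP, give or take 1.1 kcal/mol, as far as that span reaches from the median; what the margin covers is the shift's spread among the counted steps, not the error of either level. Worked on this step, -42.9 kcal/mol plus 5.2 kcal/mol makes -37.7 kcal/mol, against -36.7 kcal/mol at B3LYP-D3(BJ)/def2-TZVP; the difference, 1.0 kcal/mol, is inside the margin; without the median shift the two values lie 6.2 kcal/mol apart; a step beyond the span's end nearer the median can still lie inside the margin, which is the span's longer side.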